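On the board we have `C[C@@:4](c1ccccc1F)([CH2:9][CH:2]=[CH2:8])[CH:7]=[CH2:6]>>C/[C:4](c1ccccc1F)=[CH:7]/[CH2:6][CH2:8][CH:2]=[CH2:9]`, and the bonds to make and break are C8-C6, which forms, and C9-C4, which breaks. Let us read the left side slowly. C4 carries a methyl group, a fluorophenyl ring, a vinyl arm running through C7 to C6, and an allyl arm running through C9 and C2 to C8. On the right side, C4-C7 rises to a double bond and C2-C9 rises to a double bond, while C8-C2 drops to a single bond and C7-C6 drops to a single bond.

As drawn, from left to right, this step is a Cope rearrangement.

At the saddle point the reacting atoms form a ring of six atoms, a chair. The saddle point and the minima on both sides were optimised at B3LYP-D3(BJ)/def2-SVP, and every other level we bring in is a single point on those geometries. So we have two questions for the board. How high is the barrier at the level of the geometry? And how far does that number differ at the other levels?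

We fix our convention with a short note in the corner: unless something else is named, an energy here is an electronic energy at B3LYP-D3(BJ)/def2-SVP in the gas phase and a barrier is counted from the reactant at its lowest located minimum.

We take the other levels one at a time and begin with the one that keeps the basis set. In the calculation, going from B3LYP-D3(BJ)/def2-SVP to B3LYP/def2-SVP//B3LYP-D3(BJ)/def2-SVP, in electronic energy in the gas phase, raises the barrier, counted from the reactant at its lowest located minimum, by 2.7 kcal/mol. Next comes the level that changes the basis set alone. Here, going from B3LYP-D3(BJ)/def2-SVP to B3LYP-D3(BJ)/6-31G(d)//B3LYP-D3(BJ)/def2-SVP, in electronic energy in the gas phase, moves the barrier, counted from the reactant at its lowest located minimum, by 0.3 kcal/mol: the two values count as about the same. Then we turn to the level that differs in both halves of its name. The calculation has it that going from B3LYP-D3(BJ)/def2-SVP to M06-2X/6-31G(d)//B3LYP-D3(BJ)/def2-SVP, in electronic energy in the gas phase, raises the barrier, counted from the reactant at its lowest located minimum, by 4.7 kcal/mol.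

Now we write the barriers themselves in a column, in the same order. At the top stands a 31.6 kcal/mol barrier above the reactant at its lowest located minimum, in electronic energy at B3LYP-D3(BJ)/def2-SVP in the gas phase. Beneath it we put a 34.3 kcal/mol barrier above the reactant at its lowest located minimum, in electronic energy at B3LYP/def2-SVP//B3LYP-D3(BJ)/def2-SVP in the gas phase. The third line holds a 31.3 kcal/mol barrier above the reactant at its lowest located minimum, in electronic energy at B3LYP-D3(BJ)/6-31G(d)//B3LYP-D3(BJ)/def2-SVP in the gas phase. The column closes with a 36.3 kcal/mol barrier above the reactant at its lowest located minimum, in electronic energy at M06-2X/6-31G(d)//B3LYP-D3(BJ)/def2-SVP in the gas phase.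

The two ends of the path get a column of their own, and we ask what separates them at each level. The top line carries a reaction energy that comes to -6.6 kcal/mol between the reactant and the product, each at its lowest located minimum, in electronic energy at B3LYP-D3(BJ)/def2-SVP in the gas phase. Under it goes a reaction energy that comes to -9.0 kcal/mol between the reactant and the product, each at its lowest located minimum, in electronic energy at B3LYP/def2-SVP//B3LYP-D3(BJ)/def2-SVP in the gas phase. The third line holds a reaction energy that comes to -7.0 kcal/mol between the reactant and the product, each at its lowest located minimum, in electronic energy at B3LYP-D3(BJ)/6-31G(d)//B3LYP-D3(BJ)/def2-SVP in the gas phase. We finish the column with a reaction energy that comes to -5.4 kcal/mol between the reactant and the product, each at its lowest located minimum, in electronic energy at M06-2X/6-31G(d)//B3LYP-D3(BJ)/def2-SVP in the gas phase.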